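Put these two on the board side by side: `C[N:1]=[C:12]=O.C[NH:4][CH:14]=O>>C[N:1]([C:12](=O)[NH:4]C)[CH:14]=O` and `[H]/[N:11]=[CH:10]\N.N=[C:2]=[N:7][NH:9]N>>[H]/N=[C:2](/[N:7]=[N:9]/N)[CH:10](N)[NH2:11]`. Call them the first reaction and the second reaction, in that order, and keep your eye on the labels, which belong to one drawing each.

What goes into the first reaction? Two small molecules. On the left stands `C[N:1]=[C:12]=O`, an isocyanate: a methyl group sits on N1, and N1 is joined by a double bond to C12, which carries a double bond to oxygen in turn. Beside it stands `C[NH:4][CH:14]=O`, a formamide: N4 bears a methyl group and a hydrogen, and it is joined to C14, the carbon of the formyl group, which holds its own hydrogen and a double bond to oxygen.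

Now read across the arrow. N4-C12 forms, joining the nitrogen of the formamide to the central carbon of the isocyanate. N1-C14 forms, and the formyl carbon now sits on the other nitrogen. N4-C14 breaks, and the formyl group is gone from N4. N1-C12 drops to a single bond, while C12 keeps its double bond to oxygen. That makes two bonds formed, one broken and one reduced in order.

What stands at the end is one molecule, `C[N:1]([C:12](=O)[NH:4]C)[CH:14]=O`, with a urea at its heart: C12 holds its oxygen and two nitrogens. N1 now bears three carbons: its methyl group, C12 and C14. N4 bears C12, its methyl group and the hydrogen it came in with. Every bond to hydrogen in the drawing stands on both sides of the arrow. At the transition state, N1, C12, N4 and C14 form a ring of four atoms.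

The level is ωB97M-V/def2-TZVP on geometries from B3LYP-D3(BJ)/def2-SVP in the gas phase throughout; each barrier is counted from the separated molecules. A frequency calculation at B3LYP-D3(BJ)/def2-SVP gives the zero-point and thermal terms; the temperature is 298.15 K. From electronic energy to free energy, the first reaction's barrier in kcal/mol reads 26.1 (electronic energy), 28.1 (zero-point energy added), 26.8 (enthalpy), 41.0 (free energy, harmonic, 1 atm), 39.3 (free energy, low modes after Grimme, 1 M).

What goes into the second reaction? Again two small molecules, this time rich in nitrogen. `[H]/[N:11]=[CH:10]\N` is a formamidine: C10 carries a hydrogen, an amino group and a double bond to N11, and N11 bears one hydrogen. `N=[C:2]=[N:7][NH:9]N` is an open chain: a terminal nitrogen with one hydrogen is double-bonded to C2, C2 is double-bonded to N7, N7 is singly bonded to N9, and N9 holds H9 and an amino group.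

Across the arrow, six bonds change. C10-C2 forms, a new carbon-carbon link between the two molecules. N11-H9 forms and N9-H9 breaks: H9 has moved from N9 to N11. C10-N11 drops to a single bond. C2-N7 drops to a single bond as well, while C2 keeps its double bond to the terminal nitrogen. N7-N9 rises to a double bond.

The product, `[H]/N=[C:2](/[N:7]=[N:9]/N)[CH:10](N)[NH2:11]`, is again one molecule. C10 now holds C2, N11, an amino group and its hydrogen. N11 has two hydrogens, one of them the former H9. C2 bears the terminal nitrogen and N7, and the double bond between N7 and N9 ends in an amino group, which gives a chain of three nitrogens. At the transition state, C10, C2, N7, N9, H9 and N11 form a ring of six atoms.

The barrier of the second reaction, kind by kind, in kcal/mol: 26.4 (electronic energy), 25.8 (with zero-point energy), 25.0 (enthalpy), 38.0 (free energy, harmonic, 1 atm), 36.3 (free energy, low modes after Grimme, 1 M).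

Both drawings keep every atom they start with, and each right-hand side is a single formula. At 298.15 K a move of the standard state from 1 atm to 1 M takes 1.9 kcal/mol (RT ln 24.46) off both free-energy barriers: two molecules become one saddle point in each reaction. The low modes' treatment after Grimme moves the first reaction's barrier by about +0.1 and the second's by about +0.2 kcal/mol in the last step, apart from the standard state.

Now lay the two drawings next to each other and read them over once. Take what is alike. Each reaction brings in a molecule with a carbon that carries two double bonds, the isocyanate in the first reaction and the open nitrogen chain in the second. In each, that central carbon takes on a new single bond, and one of its two double bonds drops to a single bond. Each drawing has exactly one bond that breaks. Each starts with eight heavy atoms and eight bonds to hydrogen, and each ends with eight bonds to hydrogen as well.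

Then take what is unlike. The first reaction holds four carbons, two nitrogens and two oxygens; the second holds two carbons and six nitrogens, with no oxygen at all. What travels is a whole formyl group in the first reaction and one hydrogen in the second. The ring at the transition state has four atoms in one and six in the other. The changing bonds of the first reaction all run between carbon and nitrogen, while those of the second take in a carbon-carbon bond, a nitrogen-nitrogen bond and two bonds to hydrogen.

Go through the changing bonds of each drawing and look for a hydrogen at either end: one or more of the bonds that form or break in the second reaction end at a hydrogen atom, in the first reaction none does; both start from two molecules and end as one; the two are paired because their electronic barriers lie within 5.0 kcal/mol, their heavy atoms within three, they share no molecule and are not of one class. In electronic energy the two barriers lie within 1.0 kcal/mol of each other; in free energy (low modes after Grimme, 1 M) the first reaction's is the higher by 3.0 kcal/mol. Step by step, the first reaction's barrier less the second's changes by +2.6 with zero-point energy, by -0.5 on the way to enthalpy, by +1.2 on the way to free energy and by 0.0 kcal/mol in the last step: together +3.3 kcal/mol, from -0.3 kcal/mol in electronic energy to +3.0 kcal/mol in free energy (low modes after Grimme, 1 M); a plus raises the first reaction's barrier against the second's. No other step moves the gap as far as zero-point energy does; in 57 of every 100 pairs of this kind (a hydrogen at the changing bonds in one reaction alone; both from two molecules to one) drawn as this one is, computed alike, in which one step leads at all, the same step leads. Zero-point energy shifts the second reaction's barrier by -0.6 and the first reaction's by +2.0 kcal/mol; 2.6 kcal/mol lies between the two steps, and the lower one is the second reaction's.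

N9-H9 is the bond that breaks in the second reaction, and it sits on the chain of nitrogens, joining H9 to the nitrogen that stands between N7 and the amino group. Above 2,500 cm-1 the first reaction has eight modes in the two separate molecules and eight at the saddle point, the second eight and seven; in both the first count equals the number of bonds to hydrogen atoms; N9-H9, the one bond to hydrogen that breaks in the second reaction, stands beside one such mode that is missing at its saddle point; the first reaction has no bond to hydrogen that breaks and keeps every such mode.

Back to the two drawings, with their bonds to hydrogen and everything else in them: the modes above 2,500 cm-1 move the first reaction's barrier by +0.1 and the second's by -5.0 kcal/mol: the second reaction's part is the lower by 5.1 kcal/mol; all other modes together move the first's by +1.9 and the second's by +4.4 kcal/mol. Our own pair has a hydrogen at the changing bonds on one side alone, and the zero-point step is the lower where a hydrogen is among the atoms whose bonds form or break, as in 67 of 100 pairs of this kind; here every pair of the kind is counted, whichever step leads, and only the two zero-point steps are compared. The modes above 2,500 cm-1 are the stretches of the bonds to hydrogen; in the second reaction the hydrogen whose bond breaks has no such stretch at the saddle point, and that stretch's zero-point energy comes off the barrier; all other modes together take back 2.5 kcal/mol of the 5.1 kcal/mol that the modes above 2,500 cm-1 put between the two zero-point steps.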